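What could a forecaster see here, and what not? In view were the drawn structures, the list of bonds that change and the kind of calculation; hidden were every length, every bond order and every energy. The reactant `C1[C@@H]2[C@H]1[O:1][CH2:7]2` is a bicycle in which a ring of four atoms holding O1 and C7 shares an edge with a ring of three carbons. C7 is a methylene carbon that carries H7a and H7b and is bonded to O1. On the product side stand `C1[C@@H]2[C@H]1[O+:1]=[C-:7]2` and `[H][H]`. Reading the two drawings side by side, C7-H7a breaks, C7-H7b breaks and H7a-H7b forms, while the carbon skeleton keeps its bonds as drawn.

How high should the barrier be? The forecaster reasoned that two strong bonds from carbon to hydrogen would have to be weakened before the new bond between the hydrogens could pay much back. It expected the divalent carbon left at C7 to be costly even with a lone pair of the neighbouring oxygen feeding it. The forecaster thought that the small fused rings would limit this help, so that only part of the cost should be taken off. Where should the saddle point lie? The forecaster argued that the transition state should look like the product side, and it concluded that the transition state would be late. On the geometry, the forecaster pictured H7b as the hydrogen that would stand well away from C7. It expected the two hydrogens to be close to their final distance, only slightly stretched.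

The data set of Grambow, Pattanaik and Green gives the saddle point and the energies at ωB97X-D3/def2-TZVP: electronic energies with zero-point energy in the gas phase, each side as the set optimised it, the molecules of a side together as one complex. Ours, at B3LYP-D3(BJ)/def2-SVP on the set's geometries, are the bond orders (Wiberg, IAO basis), the IAO charges and any energy named at that level. The set checked that the motion of the imaginary mode fits the bonds that change, and it reports no path followed down from the saddle point.

What has to be known first is where the three reacting atoms stand, and they form a ring of three atoms at the saddle point. For the new bond, the optimised structures have H7a-H7b measuring 0.90 Å at the transition state, to be set beside H7a-H7b measuring 0.75 Å in the products' complex. On that distance, the blind forecast of 0.98 Å for H7a-H7b at the transition state came out 0.08 Å too long, which counts as a hit. What of the hydrogen that was singled out? In the calculation one finds C7-H7b measuring 1.09 Å in the reactant and C7-H7b measuring 1.28 Å at the transition state. The forecast of 1.50 Å for C7-H7b came out 0.22 Å too long. And its partner on the same carbon? The computed geometries show C7-H7a measuring 1.09 Å in the reactant and C7-H7a measuring 1.75 Å at the transition state. Set side by side, C7-H7b at the transition state, 1.28 Å, is shorter than C7-H7a, 1.75 Å.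

Lengths are one measure; what do the bond orders say of the same picture? There the calculation gives an H7a-H7b bond order of 0.41 at the transition state, along with a C7-H7a bond order of 0.47 and a C7-H7b bond order of 0.53. The bond to oxygen also has to be asked about, and it shows a C7-O1 bond order of 1.12. Does charge gather on either hydrogen? The charge analysis has H7a with a charge of 0.12 e in the reactant and H7a with a charge of -0.03 e at the transition state. For the other hydrogen it has H7b with a charge of 0.13 e in the reactant and H7b with a charge of 0.15 e at the transition state.

How high, then, is the climb? The computed energies put a barrier of 86.9 kcal/mol above the reactant. Against that number, the blind forecast of 82.0 kcal/mol for the barrier came out 4.9 kcal/mol too low. What does the whole step cost? The answer is a 69.5 kcal/mol reaction energy. For the way back there remains a reverse barrier of 17.4 kcal/mol above the products' complex.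

The remaining question is how far the bonds have come at the saddle point. Bond by bond, H7a-H7b stands at 42% of its change in bond order at the transition state, and C7-H7b stands at 44% of its change in bond order. C7-H7a stands at 50% of its change in bond order. Over all of them, the three forming and breaking bonds have made 45% of their change in bond order on average. As to the position of the saddle point, the blind forecast that the transition state would be late does not hold: the transition state is central.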